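Start with what the drawing alone can tell. `CC[CH:5]=[N+:6]=[N-:8].CCO[C:7]#[CH:9]>>CCO[C:7]1=[CH:9][C@H:5](CC)[N:6]=[N:8]1` joins a diazo compound to an alkyne. In the diazo partner `CC[CH:5]=[N+:6]=[N-:8]`, C5 carries an ethyl group and one hydrogen, and the chain runs on through N6 to the terminal N8. In the alkyne `CCO[C:7]#[CH:9]`, C7 bears the ethoxy group and C9 bears a hydrogen. C5-C9 forms and N8-C7 forms, and a ring of five atoms closes: C5, N6, N8, C7 and C9. The second member is the same step with `[CH2:5]=[N+:6]=[N-:8]`, where hydrogen takes the place of the ethyl group on C5. The change sits directly on an atom that forms a new bond.

What would that one group do to the barrier? The forecaster reasoned that an ethyl group on C5 would release electrons and make that carbon a better nucleophile toward C9. It expected the orbital gap that controls the barrier to narrow. Against this it expected a penalty as the ethyl group was pushed toward the alkyne. The ethyl group should also stabilise the free diazo compound slightly and hand back part of the electronic gain. The forecaster concluded that the electronic effect would outweigh both and give the ethyl member the lower barrier.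

Energies are given in electronic energy at ωB97M-V/def2-TZVP//B3LYP-D3(BJ)/def2-SVP in the gas phase and a barrier is counted from the separated molecules, unless something else is named. On the direction of the effect: the blind forecast that the ethyl member would have the lower barrier holds: the barrier in electronic energy above the separated molecules at ωB97M-V/def2-TZVP//B3LYP-D3(BJ)/def2-SVP in the gas phase for the ethyl member, 15.2 kcal/mol, is lower than that for the hydrogen member, 18.2 kcal/mol. How wide is the gap between the two members? The barrier in electronic energy above the separated molecules at ωB97M-V/def2-TZVP//B3LYP-D3(BJ)/def2-SVP in the gas phase of the ethyl member lies 3.0 kcal/mol below that of the hydrogen member. The blind forecast of 1.5 kcal/mol for the gap by which the ethyl member would lie below the other, both barriers taken in electronic energy above the separated molecules at ωB97M-V/def2-TZVP//B3LYP-D3(BJ)/def2-SVP in the gas phase, came out 1.5 kcal/mol too small, which counts as a hit.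

What has to be known next is what each transition state looks like. The bond to ask about is C5-C9, the one that forms at the carbon carrying the changed group. Then comes N8-C7, at the other end of the new ring. How long is each at the saddle point, and how far has each come? The bond orders are of Wiberg's kind, in the IAO basis, at B3LYP-D3(BJ)/def2-SVP. The two members are about the same in the C5-C9 distance, the N8-C7 distance, the share of its change in bond order that C5-C9 has made and the share of its change in bond order that N8-C7 has made, all at the transition state. Where do the two saddle points stand on the path? The transition state is early in both members.

And where does the step end? Both products keep the ethoxy group on C7 and hold a carbon-carbon double bond from C7 to C9 and a nitrogen-nitrogen double bond from N6 to N8, as `CCOC1=C[C@H](CC)N=N1` and `CCOC1=CCN=N1` show. How do the two reaction energies compare? The reaction energy in electronic energy between the separate, relaxed molecules of the two sides at ωB97M-V/def2-TZVP//B3LYP-D3(BJ)/def2-SVP in the gas phase for the ethyl member, -67.9 kcal/mol, is lower than that for the hydrogen member, -66.0 kcal/mol. Does the comparison of barriers hang on the level of the energies? The barrier in electronic energy above the separated molecules at B3LYP-D3(BJ)/def2-SVP in the gas phase for the ethyl member, 11.2 kcal/mol, is lower than that for the hydrogen member, 14.0 kcal/mol.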